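`COC[C:4]([O:1][CH2:7][CH:6]=[CH2:5])=[CH2:9]`

I start with the ring of atoms in which the bonds change: O1, C4, C9, C5, C6, C7. In the reactant `COC[C:4]([O:1][CH2:7][CH:6]=[CH2:5])=[CH2:9]` these six atoms make an open chain. O1 is bonded to C4 and to C7. C4 carries a double bond to C9. C7 is bonded to C6, and C6 carries a double bond to C5. The methoxymethyl group hangs on C4 and stays as it is.

Now I read the product, `COC[C:4](=[O:1])[CH2:9][CH2:5][CH:6]=[CH2:7]`. C9-C5 forms. O1-C7 breaks. C4-O1 rises to a double bond. C7-C6 rises to a double bond. C9-C4 drops to a single bond. C6-C5 drops to a single bond. One bond forms, one bond breaks, four change their order. An allyl vinyl ether turns into a ketone with a terminal alkene.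

At the saddle point the reacting atoms form a ring of six atoms, and its shape is a chair. The saddle point and the minima on both sides were optimised at B3LYP-D3(BJ)/def2-SVP in the gas phase. Every other level is a single point on those structures.

What is open? How high is the barrier at the level of the geometry? What does each other level give for it? What is the reaction energy at each level? By how much does each level shift the barrier?

I fix the convention before any energy: energies are given in electronic energy at B3LYP-D3(BJ)/def2-SVP in the gas phase, unless something else is named, and a barrier is counted from the reactant at its lowest located minimum.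

I take the barriers in one line, one level after another: keeping the structures of the saddle point and of the minima on both sides as B3LYP-D3(BJ)/def2-SVP gave them, the barrier in electronic energy above the reactant at its lowest located minimum in the gas phase is 25.9 kcal/mol at B3LYP-D3(BJ)/def2-SVP, 23.9 kcal/mol at B3LYP-D3(BJ)/6-31G(d), 30.5 kcal/mol at M06-2X/6-311+G(d,p), 31.5 kcal/mol at M06-2X/def2-TZVP and 30.5 kcal/mol at ωB97M-V/def2-TZVP.

Now the reaction energies. The geometry's own level yields a -20.3 kcal/mol reaction energy in electronic energy between the separate, relaxed molecules of the two sides at B3LYP-D3(BJ)/def2-SVP in the gas phase. Next I note a -20.7 kcal/mol reaction energy in electronic energy between the separate, relaxed molecules of the two sides at B3LYP-D3(BJ)/6-31G(d)//B3LYP-D3(BJ)/def2-SVP in the gas phase. Then comes a -19.6 kcal/mol reaction energy in electronic energy between the separate, relaxed molecules of the two sides at M06-2X/6-311+G(d,p)//B3LYP-D3(BJ)/def2-SVP in the gas phase. After that stands a -18.1 kcal/mol reaction energy in electronic energy between the separate, relaxed molecules of the two sides at M06-2X/def2-TZVP//B3LYP-D3(BJ)/def2-SVP in the gas phase. The list closes with a -21.0 kcal/mol reaction energy in electronic energy between the separate, relaxed molecules of the two sides at ωB97M-V/def2-TZVP//B3LYP-D3(BJ)/def2-SVP in the gas phase.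

Now the shifts of the barrier, in the same order of levels. Going from B3LYP-D3(BJ)/def2-SVP to B3LYP-D3(BJ)/6-31G(d)//B3LYP-D3(BJ)/def2-SVP, in electronic energy in the gas phase, lowers the barrier, counted from the reactant at its lowest located minimum, by 2.0 kcal/mol. Going from B3LYP-D3(BJ)/def2-SVP to M06-2X/6-311+G(d,p)//B3LYP-D3(BJ)/def2-SVP, in electronic energy in the gas phase, raises the barrier, counted from the reactant at its lowest located minimum, by 4.6 kcal/mol. Going from B3LYP-D3(BJ)/def2-SVP to M06-2X/def2-TZVP//B3LYP-D3(BJ)/def2-SVP, in electronic energy in the gas phase, raises the barrier, counted from the reactant at its lowest located minimum, by 5.6 kcal/mol. Going from B3LYP-D3(BJ)/def2-SVP to ωB97M-V/def2-TZVP//B3LYP-D3(BJ)/def2-SVP, in electronic energy in the gas phase, raises the barrier, counted from the reactant at its lowest located minimum, by 4.5 kcal/mol.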